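`C/C=C/C=C/C=C/[C@H]1C[C@@H](O)C[C:2](=[O:5])[C@@H]1C.[RuH2:6]<-1<-2(<-[NH:3](CC[P]2(C(C)C)C(C)C)CC[P]1(C(C)C)C(C)C)<-[C-]#[O+]`

We begin with what stays the same on both sides of the step: N3 keeps H3, Ru6 keeps its other hydride, and the ring keeps its hydroxyl group and its polyene tail. Here is the whole step on the board: `C/C=C/C=C/C=C/[C@H]1C[C@@H](O)C[C:2](=[O:5])[C@@H]1C.[RuH2:6]<-1<-2(<-[NH:3](CC[P]2(C(C)C)C(C)C)CC[P]1(C(C)C)C(C)C)<-[C-]#[O+]>>C/C=C/C=C/C=C/[C@H]1C[C@@H](O)C[C@H:2]([O-:5])[C@@H]1C.[RuH+:6]<-1<-2(<-[C-]#[O+])<-[NH:3](CC[P]2(C(C)C)C(C)C)CC[P]1(C(C)C)C(C)C`. The step is the shift of a hydride from a pincer complex of ruthenium to a carbonyl group, as far as the ion pair. In the starting complex Ru6 carries carbon monoxide and an amine pincer with two diisopropylphosphino arms. Both geometries and energies rest on a neural network potential named OrbMol v2. At the start the two molecules make up one complex. O5 sits on C2 as a ketone oxygen, and C2 is a ring carbon beside the carbon with the methyl group. By the drawing, C2-H6 forms, and Ru6-H6 breaks.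

The forecaster was given the structures, the type of step, the method and a remark on the start, but no number. The forecaster judged that H6, sitting opposite the other hydride on the metal, was weakly held and strongly hydridic, and it reasoned that the electron-rich phosphine arms and the amine donor kept the metal a good hydride source despite the pull of the carbon monoxide. It expected H3 to hydrogen bond to O5 from the outset, activating the carbonyl and then holding the developing alkoxide, which made charge separation much cheaper in the gas phase than it otherwise would be. It judged that the methyl-bearing carbon beside C2 and the isopropyl groups added a modest steric cost, while the ring hydroxyl lay too far away to help much. It therefore expected a low barrier. It pictured the end as a tight ion pair, with an open site on the metal opposite the remaining hydride, and reasoned that the gas phase penalised the separation but that the hydrogen bond and electrostatic contact offset much of it, leaving the step mildly uphill. From a slightly endothermic step and a weak metal-hydride bond it concluded that the saddle point lay somewhat early to central, with C2-H6 still long and Ru6-H6 only modestly stretched.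

Now we turn to the calculation. How far has H6 travelled at the top? C2-H6 is 1.60 Å at the saddle, and at the transition state Ru6-H6 is 1.76 Å. The guess for C2-H6 at the saddle point, 1.65 Å, turned out 0.05 Å too long. For Ru6-H6 at the saddle the forecast was 1.86 Å, 0.10 Å too long. We look next at the atoms around the moving hydrogen. O5···H3 is 2.22 Å at the saddle point, and N3-H3 stands at 1.03 Å in the transition state. At the transition state O5-C2 comes to 1.25 Å, and Ru6-N3 measures 2.20 Å in the transition structure. The angle Ru6-H6-C2 measures 144° in the transition state, and the angle N3-H3-O5 measures 147° at the transition state. What holds the partners together once H6 has crossed? The step ends at an ion pair, in which O5 is held by H3 on N3. At the end H6 still bridges to Ru6, although the drawing gives no bond. No bond lengths are given for the start and the end, as too few were checked.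

We come last to the energies. OrbMol v2 aims to copy ωB97M-V/def2-TZVPD; a small network taught at that level on like steps corrected the electronic energies. Electronic energies contain no zero-point energy, while a hydrogen moves in this step. The zero is the starting minimum, in gas-phase electronic energy. The climb reaches a saddle point 11.6 kcal/mol above the start. The start is one located arrangement of the partners, in one conformer, which need not be the lowest. The guess for the barrier, 10.0 kcal/mol, turned out 1.6 kcal/mol too low. Where does the step land? The end lies 6.8 kcal/mol above the start. That leaves a return barrier of 4.8 kcal/mol. The forecast of 5.0 kcal/mol for end minus start was 1.8 kcal/mol too low.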